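I begin with the ring of atoms in which the bonds change, and I read it from the drawn reaction: `c1coc(/[CH:3]=[CH:9]/[CH:4]=[CH2:5])c1.C/[CH:6]=[CH:8]\C=O>>C[C@H:6]1[CH2:5][CH:4]=[CH:9][C@@H:3](c2ccco2)[C@H:8]1C=O`. At the saddle point the reacting atoms form a ring of six: C3, C9, C4, C5, C6 and C8. One molecule brings the chain C3, C9, C4, C5. It has a double bond at C9-C3 and another at C5-C4. C3 bears a furan ring. The other molecule brings C6 and C8, joined by a double bond. C6 bears a methyl group and C8 bears a formyl group.

Now the changes. C5-C6 forms. C3-C8 forms. C9-C3 drops to a single bond. C5-C4 drops to a single bond. C6-C8 drops to a single bond. C4-C9 rises to a double bond. The step drawn here, read from left to right, is a Diels-Alder reaction. The transition state is endo, with the formyl group s-cis to the C6-C8 double bond.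

The saddle point and the minima on both sides were optimised at B3LYP-D3(BJ)/def2-SVP. Every other level here is a single point on those structures. Two questions stay open. What does each of those levels do to the barrier? What reaction energy does each level give? Unless the sentence names something else, read every energy as electronic energy at B3LYP-D3(BJ)/def2-SVP in the gas phase and every barrier as measured from the separated molecules.

I take the shifts now, one level at a time. From B3LYP-D3(BJ)/def2-SVP to PBE0-D3(BJ)/def2-TZVP//B3LYP-D3(BJ)/def2-SVP the barrier, counted from the separated molecules, moves by 0.5 kcal/mol: the two values count as about the same; both barriers are in electronic energy in the gas phase. I commit to that and go on to the next level. From B3LYP-D3(BJ)/def2-SVP to ωB97M-V/def2-TZVP//B3LYP-D3(BJ)/def2-SVP the barrier, counted from the separated molecules, rises by 6.6 kcal/mol; both barriers are in electronic energy in the gas phase. One level remains. From B3LYP-D3(BJ)/def2-SVP to ωB97X-D/def2-SVP//B3LYP-D3(BJ)/def2-SVP the barrier, counted from the separated molecules, rises by 3.8 kcal/mol; both barriers are in electronic energy in the gas phase.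

Now I write down the barriers themselves, keeping that order. My starting entry is an 11.3 kcal/mol barrier at B3LYP-D3(BJ)/def2-SVP in the gas phase, in electronic energy, above the separated molecules. Beside it I note an 11.8 kcal/mol barrier at PBE0-D3(BJ)/def2-TZVP//B3LYP-D3(BJ)/def2-SVP in the gas phase, in electronic energy, above the separated molecules. The next entry is a 17.9 kcal/mol barrier at ωB97M-V/def2-TZVP//B3LYP-D3(BJ)/def2-SVP in the gas phase, in electronic energy, above the separated molecules. My list of barriers closes with a 15.1 kcal/mol barrier at ωB97X-D/def2-SVP//B3LYP-D3(BJ)/def2-SVP in the gas phase, in electronic energy, above the separated molecules.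

The second question remains, and I keep the same order of levels. For the step as drawn I write a -34.1 kcal/mol reaction energy at B3LYP-D3(BJ)/def2-SVP in the gas phase, in electronic energy, between the separate, relaxed molecules of the two sides. Beside it goes a -38.6 kcal/mol reaction energy at PBE0-D3(BJ)/def2-TZVP//B3LYP-D3(BJ)/def2-SVP in the gas phase, in electronic energy, between the separate, relaxed molecules of the two sides. The next entry is a -39.9 kcal/mol reaction energy at ωB97M-V/def2-TZVP//B3LYP-D3(BJ)/def2-SVP in the gas phase, in electronic energy, between the separate, relaxed molecules of the two sides. My list closes with a -44.4 kcal/mol reaction energy at ωB97X-D/def2-SVP//B3LYP-D3(BJ)/def2-SVP in the gas phase, in electronic energy, between the separate, relaxed molecules of the two sides.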